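`COC[N:3]=[N+:2]=[N-:1].C[C:6]([N+](=O)[O-])=[CH2:8]>>COC[N:3]1[N:2]=[N:1][CH2:8][C@:6]1(C)[N+](=O)[O-]`

`C[N:3]=[N+:2]=[N-:1].C[C:6]([N+](=O)[O-])=[CH2:8]>>C[N:3]1[N:2]=[N:1][CH2:8][C@:6]1(C)[N+](=O)[O-]`

As drawn, from left to right, either reaction is a 1,3-dipolar cycloaddition of an azide to an alkene.

What stays the same in both: the alkene `[CH2:8]=[C:6](C)[N+](=O)[O-]`, where C6 carries a methyl group and a nitro group and C8 is the bare methylene end, plus the azide chain N3, N2, N1, with the formal plus charge on N2 and the formal minus charge on N1. The azide of the methoxymethyl member is `COC[N:3]=[N+:2]=[N-:1]`; that of the methyl member is `C[N:3]=[N+:2]=[N-:1]`. Bond changes, identical in both: N3-C6 forms and N1-C8 forms, each end nitrogen of the azide taking one alkene carbon. Nothing is drawn as breaking outright. C6-C8 drops to a single bond, and N3-N2 drops to a single bond. The one thing changed is the group on N3: methoxymethyl in one member, methyl in the other. It sits directly on an atom that takes a new bond; in the methoxymethyl member, the carbon on N3 also bears an oxygen that carries a further methyl. Products: `COC[N:3]1[N:2]=[N:1][CH2:8][C@:6]1(C)[N+](=O)[O-]` for the methoxymethyl member, `C[N:3]1[N:2]=[N:1][CH2:8][C@:6]1(C)[N+](=O)[O-]` for the methyl member. Each has a five-membered ring of N3, N2, N1, C8 and C6, with a double bond between N2 and N1, and C6 still holding its methyl and nitro groups.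

One set of geometries, from B3LYP-D3(BJ)/def2-SVP, serves both levels; a gap is called only where it is larger than 1.0 kcal/mol; all barriers here are electronic energies in the gas phase; the two barriers have one kind of zero: the separated molecules. For the methoxymethyl member the barrier at B3LYP-D3(BJ)/def2-SVP is 11.8 kcal/mol, for the methyl member it is 10.3 kcal/mol: the two lie 1.5 kcal/mol apart, and the methyl member has the lower barrier. The methoxymethyl member comes to a barrier of 16.6 kcal/mol at B3LYP-D3(BJ)/def2-TZVP, the methyl member to one of 14.9 kcal/mol: the methyl member has the lower one, by 1.7 kcal/mol. The barriers move by +4.8 kcal/mol for the methoxymethyl member and by +4.6 kcal/mol for the methyl member between B3LYP-D3(BJ)/def2-SVP and B3LYP-D3(BJ)/def2-TZVP: the gap (the methyl member's barrier less the methoxymethyl member's) goes from -1.5 kcal/mol to -1.7 kcal/mol and so moves by 0.2 kcal/mol. With 490 pairs of 505 reactions of this class counted, by size, the median move is 4.1 kcal/mol for a barrier and 0.5 kcal/mol for a gap, and eight gaps of ten move by 1.0 kcal/mol or less; counted over the 278 pairs whose gap is called at B3LYP-D3(BJ)/def2-SVP: the same order at B3LYP-D3(BJ)/def2-TZVP in 234, the other order in none, too close to call in 44; this pair is one of those counted. For a further pair of this class, the gap at B3LYP-D3(BJ)/def2-TZVP is usually found within 1.0 kcal/mol of the gap at B3LYP-D3(BJ)/def2-SVP; a barrier by itself moves by 4.1 kcal/mol in the median, at least twice as far as a gap (0.5 kcal/mol); these numbers leave aside how near either level comes to the truth. Worked on this pair: a move of 0.2 kcal/mol, within the 1.0 kcal/mol that eight of ten keep; the pair's order holds: the methyl member has the lower barrier at B3LYP-D3(BJ)/def2-SVP and at B3LYP-D3(BJ)/def2-TZVP.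

How often such an estimate holds was counted on some computed cases of the class; for further cases it may hold less often.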